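In `[CH:5]#[N+:2][NH-:7]` the terminal carbon C5 carries one hydrogen and the terminal nitrogen N7 carries another, while the central N2 bears the positive formal charge and N7 the negative one. In `COC(=O)O[CH:9]=[C:3](C)C` the alkene carbon C9 bears one hydrogen and the oxygen of a methyl carbonate group, and the alkene carbon C3 bears two methyl groups. The reaction as drawn is `[CH:5]#[N+:2][NH-:7].COC(=O)O[CH:9]=[C:3](C)C>>COC(=O)O[C@@H:9]1[CH:5]=[N:2][NH:7][C:3]1(C)C`. C5-C9 and N7-C3 are the new bonds, C5-N2 drops from a triple to a double bond, and C9-C3 drops to a single bond. The product holds a five-membered ring of C9, C5, N2, N7 and C3. The step drawn here, read from left to right, is a 1,3-dipolar cycloaddition of a nitrile imine to an alkene.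

The forecaster reasoned that a small frontier gap in this high-energy, polarized dipole would keep the barrier down. That should apply even to an alkene without a withdrawing group. The two methyl groups on C3 should push the barrier up against a terminal alkene. The forecaster argued that trading two pi bonds for two sigma bonds would make the step downhill. Loss of the dipole's charge separation should add to that.

To put numbers on the step, here the level is ωB97M-V/def2-TZVP//B3LYP-D3(BJ)/def2-SVP in the gas phase, energies are told in electronic energy and a barrier is measured from the separated molecules, save where something else is named. The calculation finds a 9.6 kcal/mol barrier above the separated molecules, in electronic energy at ωB97M-V/def2-TZVP//B3LYP-D3(BJ)/def2-SVP in the gas phase for the saddle point, where the reacting atoms form a ring of five atoms. Concerning the height of this barrier, the blind forecast of 9.0 kcal/mol for the barrier in electronic energy above the separated molecules at ωB97M-V/def2-TZVP//B3LYP-D3(BJ)/def2-SVP in the gas phase lies 0.6 kcal/mol under the calculated value and counts as a hit.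

The same saddle point can be quoted in other kinds of energy. The first correction gives a 10.8 kcal/mol barrier above the separated molecules, in electronic energy with zero-point energy at ωB97M-V/def2-TZVP//B3LYP-D3(BJ)/def2-SVP in the gas phase. Enthalpy comes next, with a 10.2 kcal/mol barrier above the separated molecules, in enthalpy at ωB97M-V/def2-TZVP//B3LYP-D3(BJ)/def2-SVP in the gas phase. Going from electronic energy to enthalpy at B3LYP-D3(BJ)/def2-SVP in the gas phase moves the barrier, counted from the separated molecules, by 0.6 kcal/mol: the two values count as about the same. The activation term that enters a rate is enthalpy less temperature times entropy, taken as the gap between the saddle point and the starting state. Here that quantity appears as a 23.0 kcal/mol barrier above the separated molecules, in free energy (harmonic, 1 atm) at ωB97M-V/def2-TZVP//B3LYP-D3(BJ)/def2-SVP in the gas phase. Going from electronic energy to free energy (harmonic, 1 atm) at B3LYP-D3(BJ)/def2-SVP in the gas phase raises the barrier, counted from the separated molecules, by 13.4 kcal/mol. A separate treatment of the low modes gives a 23.1 kcal/mol barrier above the separated molecules, in free energy (low modes after Grimme, 1 atm) at ωB97M-V/def2-TZVP//B3LYP-D3(BJ)/def2-SVP in the gas phase. A change of standard state gives a 21.1 kcal/mol barrier above the separated molecules, in free energy (harmonic, 1 M) at ωB97M-V/def2-TZVP//B3LYP-D3(BJ)/def2-SVP in the gas phase. With both changes in place the figure is a 21.2 kcal/mol barrier above the separated molecules, in free energy (low modes after Grimme, 1 M) at ωB97M-V/def2-TZVP//B3LYP-D3(BJ)/def2-SVP in the gas phase.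

The zero of the count is a choice as well, and the two partners also form a complex at the reactant end of the path. From that minimum the saddle point stands at a 15.6 kcal/mol barrier above the complex of the two partners, in electronic energy at ωB97M-V/def2-TZVP//B3LYP-D3(BJ)/def2-SVP in the gas phase. The same zero yields a 16.9 kcal/mol barrier above the complex of the two partners, in free energy (low modes after Grimme, 1 atm) at ωB97M-V/def2-TZVP//B3LYP-D3(BJ)/def2-SVP in the gas phase. Counted from the complex of the two partners the barrier in electronic energy at B3LYP-D3(BJ)/def2-SVP in the gas phase is 8.3 kcal/mol higher than counted from the separated molecules. The depth of the complex is no sharp number here: in a double-zeta basis close partners borrow each other's basis functions, and that lowers both the complex and the transition state by a few kcal/mol against the separated molecules.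

The path then runs on to the ring. It shows a reaction energy that comes to -52.3 kcal/mol between the minima at the two ends of the path, in electronic energy at B3LYP-D3(BJ)/def2-SVP in the gas phase. It also shows a reaction energy that comes to -61.0 kcal/mol between the minima at the two ends of the path, in electronic energy at ωB97M-V/def2-TZVP//B3LYP-D3(BJ)/def2-SVP in the gas phase. The step has a reaction energy that comes to -67.4 kcal/mol between the separate, relaxed molecules of the two sides, in electronic energy at ωB97M-V/def2-TZVP//B3LYP-D3(BJ)/def2-SVP in the gas phase. The blind forecast of -55.0 kcal/mol for the reaction energy in electronic energy between the separate, relaxed molecules of the two sides at ωB97M-V/def2-TZVP//B3LYP-D3(BJ)/def2-SVP in the gas phase lies 12.4 kcal/mol over the calculated value.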